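Start with what sits where. The guanidine `N=[C:1](N)[NH2:7]` has its central carbon C1 joined to three nitrogens: one by a double bond, the other two as amino groups, and N7 is one of those amino groups. The imine `[H]/[N:2]=[CH:8]/C(C)(C)C` has N2 joined by a double bond to C8. N2 carries one hydrogen, and C8 carries one hydrogen and a tert-butyl group. That tert-butyl group sits directly on one of the reacting carbons.

The whole step as drawn is `N=[C:1](N)[NH2:7].[H]/[N:2]=[CH:8]/C(C)(C)C>>[H]/N=[C:1](\N)[NH:2][CH:8](C(C)(C)C)[NH2:7]`. Read the two sides against each other. C8-N7 forms, N2-C1 forms, C1-N7 breaks and C8-N2 drops to a single bond. The amino group N7 leaves C1 for C8, and N2 takes its seat on C1. N7 keeps both its hydrogens and N2 keeps its own, so no hydrogen moves in the drawing. C1 ends up with three nitrogens again, and C8 ends up with two nitrogens, its hydrogen and the tert-butyl group. At the transition state the reacting atoms C1, N7, C8 and N2 form a ring of four atoms.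

What should one expect from the drawing alone? The forecaster reasoned that a four-centre exchange like this would be poorly aligned, so the barrier should be high. It reasoned that the tert-butyl group on C8 would add to the cost of building the ring. It thought that the guanidine would give up some delocalisation on the way up. The first event should be addition of the amino nitrogen N7 to the imine carbon C8, because the forecaster judged N7 a good nucleophile and C8 a good acceptor. That addition should push electron density onto N2. N2 would then close onto C1 with C1-N7 lengthening and breaking in that same stage. The forecaster concluded that C8-N7 would form earlier than N2-C1. It pictured a single transition state with two recognisable stages: an addition, then a ring closure with the bond breaking. The transition state should be central, with the first new bond largely made and the second only partly made.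

Now follow the molecules along the path, from the reactant end onward. For everything below, the level is B3LYP-D3(BJ)/def2-SVP in the gas phase and the energies are given in electronic energy, unless something else is named; a barrier is counted from the complex of the two partners. The bond orders are of Wiberg's kind, in the IAO basis.

Where on the way does the top of the climb come? The transition state lies at 48% of the stretch of the path in which the bonds change. What do three of the sides of the ring look like there? In the calculation, at 48% of the stretch of the path in which the bonds change the electronic energy at B3LYP-D3(BJ)/def2-SVP in the gas phase is 54.2 kcal/mol above the complex of the two partners, with C8-N7 at 1.56 Å (bond order 0.82), N2-C1 at 1.98 Å (0.40), C1-N7 at 1.55 Å (0.80). The blind forecast that the transition state would be central holds: judged by how far the bond changes have come, the transition state is central. At the transition state, N2-C1 is less advanced than C8-N7, and at the transition state, C8-N7 is further along than C1-N7.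

For the cost of the step, the calculation has a barrier in electronic energy above the complex of the two partners at B3LYP-D3(BJ)/def2-SVP in the gas phase that comes to 54.2 kcal/mol. Next to it stands a barrier in electronic energy above the complex of the two partners at ωB97M-V/def2-TZVP//B3LYP-D3(BJ)/def2-SVP in the gas phase that comes to 52.4 kcal/mol. As to the height, the blind forecast of 36.0 kcal/mol for the barrier in electronic energy above the complex of the two partners at B3LYP-D3(BJ)/def2-SVP in the gas phase lies 18.2 kcal/mol under the calculated value.

Do the bonds change together or one after the other? For the sequence, along the path C8-N7 changes before C1-N7. In numbers, C8-N7 reaches half of its change at 29% of the stretch of the path in which the bonds change, and C1-N7 reaches half of its change at 71% of that stretch. Turning to the shape of the path, the blind forecast that the path would run in two stages does not hold: along the path the bonds change in one stage. The forecast that C8-N7 would change before N2-C1 along the path has the numbers leaning in its favour: they put C8-N7 ahead, though not by enough on every measure for a firm call.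

What is left of C1-N7 past the top? Beyond the saddle point, at 98% of the stretch of the path in which the bonds change the electronic energy at B3LYP-D3(BJ)/def2-SVP in the gas phase is 20.7 kcal/mol above the complex of the two partners, with C8-N7 at 1.44 Å (bond order 1.02), N2-C1 at 1.47 Å (0.97), C1-N7 at 2.14 Å (0.09). At 98% of that stretch the path is not yet at its end: the energy there lies 30.4 kcal/mol above the minimum at the product end of the path. The calculation gives a reaction energy of -9.7 kcal/mol in electronic energy between the minima at the two ends of the path at B3LYP-D3(BJ)/def2-SVP in the gas phase.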